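Look at the structures as drawn: `COC/[CH:5]=[CH:1]/[C:4](C)=[N+:9]=[N-:2]>>COC[C@H:5]1[CH:1]=[C:4](C)[N:9]=[N:2]1`. C4 carries a methyl group and the diazo unit, with N9 bonded to C4 and N2 at the end of the chain. N9 bears the formal plus charge and N2 the formal minus charge. C1 sits between C4 and C5 and carries a hydrogen. C5, the other end of the carbon-carbon double bond, carries a methoxymethyl group.

What has to happen? C5-N2 forms. C5-C1 and C4-N9 drop to single bonds, and C1-C4 rises to a double bond. Every atom of the product is drawn uncharged. Its ring holds five atoms: C5, C1, C4, N9 and N2. As drawn, from left to right, this step is a 1,5-electrocyclisation of a vinyldiazo compound to a 3H-pyrazole.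

Now, how high is the barrier of this step? Is there one number for it? What becomes of that number when you change the kind of energy, and what becomes of it when you change the level of theory?

Let us fix our ground: the setting, unless another is named: electronic energy, ωB97M-V/def2-TZVP//B3LYP-D3(BJ)/def2-SVP, the gas phase, with a barrier measured from the reactant at its lowest located minimum. The calculation gives a 25.0 kcal/mol barrier above the reactant at its lowest located minimum, in electronic energy at ωB97M-V/def2-TZVP//B3LYP-D3(BJ)/def2-SVP in the gas phase.

Now walk through the kinds of energy, one at a time. What do you get with the zero-point energy? You get a 24.1 kcal/mol barrier above the reactant at its lowest located minimum, in electronic energy with zero-point energy at ωB97M-V/def2-TZVP//B3LYP-D3(BJ)/def2-SVP in the gas phase. Here is the same move at the level of the geometry: going from electronic energy to electronic energy with zero-point energy at B3LYP-D3(BJ)/def2-SVP in the gas phase moves the barrier, counted from the reactant at its lowest located minimum, by 0.9 kcal/mol: the two values count as about the same.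

Enthalpy comes next, and the step shows a 23.5 kcal/mol barrier above the reactant at its lowest located minimum, in enthalpy at ωB97M-V/def2-TZVP//B3LYP-D3(BJ)/def2-SVP in the gas phase. At the level of the geometry, going from electronic energy to enthalpy at B3LYP-D3(BJ)/def2-SVP in the gas phase lowers the barrier, counted from the reactant at its lowest located minimum, by 1.5 kcal/mol.

And free energy? The harmonic treatment gives a 25.0 kcal/mol barrier above the reactant at its lowest located minimum, in free energy (harmonic, 1 atm) at ωB97M-V/def2-TZVP//B3LYP-D3(BJ)/def2-SVP in the gas phase. Treat the low modes after Grimme and you have a 24.8 kcal/mol barrier above the reactant at its lowest located minimum, in free energy (low modes after Grimme, 1 atm) at ωB97M-V/def2-TZVP//B3LYP-D3(BJ)/def2-SVP in the gas phase.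

The standard state of a free energy for a dissolved species is the reference concentration at which that species is taken to be present. What do you find on that footing? The harmonic treatment brings a 25.0 kcal/mol barrier above the reactant at its lowest located minimum, in free energy (harmonic, 1 M) at ωB97M-V/def2-TZVP//B3LYP-D3(BJ)/def2-SVP in the gas phase. With the low modes after Grimme, the step has a 24.8 kcal/mol barrier above the reactant at its lowest located minimum, in free energy (low modes after Grimme, 1 M) at ωB97M-V/def2-TZVP//B3LYP-D3(BJ)/def2-SVP in the gas phase.

Now keep the geometries and change the level. What does each level give? On the geometries optimised at B3LYP-D3(BJ)/def2-SVP, the saddle point's and those of the minima on both sides, the barrier in electronic energy above the reactant at its lowest located minimum in the gas phase comes to 24.9 kcal/mol at B3LYP-D3(BJ)/def2-SVP, 24.3 kcal/mol at B3LYP/6-31G(d), 25.1 kcal/mol at B3LYP-D3(BJ)/def2-TZVP, 26.2 kcal/mol at ωB97X-D/def2-SVP and 25.0 kcal/mol at ωB97M-V/def2-TZVP.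

Take them one by one against the level of the geometry itself. From B3LYP-D3(BJ)/def2-SVP to B3LYP/6-31G(d)//B3LYP-D3(BJ)/def2-SVP the barrier, counted from the reactant at its lowest located minimum, moves by 0.6 kcal/mol: the two values count as about the same; both barriers are in electronic energy in the gas phase. Next, from B3LYP-D3(BJ)/def2-SVP to B3LYP-D3(BJ)/def2-TZVP//B3LYP-D3(BJ)/def2-SVP the barrier, counted from the reactant at its lowest located minimum, moves by 0.2 kcal/mol: the two values count as about the same; both barriers are in electronic energy in the gas phase. And the third pair: from B3LYP-D3(BJ)/def2-SVP to ωB97X-D/def2-SVP//B3LYP-D3(BJ)/def2-SVP the barrier, counted from the reactant at its lowest located minimum, rises by 1.3 kcal/mol; both barriers are in electronic energy in the gas phase.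

Where does the step lead? It leads into the ring of `COC[C@H]1C=C(C)N=N1`. The step has a reaction energy of -8.1 kcal/mol between the minima at the two ends of the path, in electronic energy at B3LYP-D3(BJ)/def2-SVP in the gas phase. It also has a reaction energy of -15.6 kcal/mol between the minima at the two ends of the path, in electronic energy at ωB97M-V/def2-TZVP//B3LYP-D3(BJ)/def2-SVP in the gas phase.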